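Two new bonds have to be made in `Br[C:4]#[N+:6][O-:5].O=C1C=C(F)C(=O)[CH:3]=[CH:2]1>>O=C1C=C(F)C(=O)[C@H:3]2[C:4](Br)=[N:6][O:5][C@@H:2]12`, C4-C3 and O5-C2, and no bond is drawn as broken. The other changes as drawn concern bond order: C4-N6 drops to a double bond and C3-C2 drops to a single bond. One reactant, `[O-:5][N+:6]#[C:4]Br`, is a nitrile oxide: a chain of C4, N6 and O5, with bromine on C4, a triple bond between C4 and N6, a formal positive charge on N6 and a formal negative charge on O5. The two ends of that chain, C4 and O5, are the atoms that take up the new bonds, and N6 in the middle of the chain takes up none. The other reactant, `O=C1[CH:2]=[CH:3]C(=O)C(F)=C1`, is a six-membered ring with two carbonyl groups across from each other and two carbon-carbon double bonds, one bearing fluorine and one with a hydrogen on each carbon. That second double bond is C3-C2, the one that reacts as drawn; the fluorine-bearing double bond stands unchanged in the product, and so do both carbonyl groups. The drawing fixes which end of the chain goes where: C4 attaches at C3 and O5 at C2. C3 is the ring carbon whose neighbouring carbonyl group is bonded to the fluorine-bearing carbon, and C2 stands next to the other carbonyl group. In the product, C3, C4, N6, O5 and C2 make up a five-membered ring that shares C3-C2 with the six-membered ring. N6 and O5 carry no formal charge there, and O5-N6 is drawn as a single bond on both sides of the arrow. Bromine stays on C4, and C3 and C2 each keep one hydrogen. At the transition state the reacting atoms form a ring of five atoms.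

Each number in a solvent rests on single points at the gas-phase geometries, in electronic energy at B3LYP-D3(BJ)/def2-SVP, and is set against the gas phase; the barrier is counted from the complex of the two partners; up to 0.5 kcal/mol counts as about the same. For this step the calculation gives a barrier of 10.3 kcal/mol in the gas phase. In the conductor-like model acetonitrile raises the barrier by 0.3 kcal/mol and toluene raises it by 0.1 kcal/mol: both count as about the same as in the gas phase. In SMD acetonitrile leaves the barrier unchanged to the tenth of a kcal/mol and toluene raises it by 0.3 kcal/mol: both count as about the same as in the gas phase. For each solvent the two continuum models, the conductor-like one and SMD, give barriers within 0.5 kcal/mol of each other. Charges are IAO charges. The labelled atoms are C2 and C3 of the ring and C4, N6 and O5 of the chain, and at them C4-C3 and O5-C2 form, C4-N6 drops to a double bond and C3-C2 drops to a single bond. Signs aside, the labelled atoms bear 0.22 e less charge at the transition state than at the reactant end of the path. Of every 100 steps computed alike whose labelled atoms bear over 0.10 e less charge, signs aside, at the transition state, acetonitrile in the conductor-like model lowers the barrier in 31, leaves it about the same in 36 and raises it in 33: this step is one of the 36 with about the same barrier; in SMD acetonitrile leaves this step's barrier about the same.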